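The forecaster could see the drawn structures, the list of bonds that change, and the level and medium asked about; it could see no number of the calculation. The reaction is `N[NH:9][CH2:8][NH:2][CH2:3]O>>N[NH:9][CH2:3]O.[NH:2]=[CH2:8]`. In the reactant `N[NH:9][CH2:8][NH:2][CH2:3]O` the carbon C3 bears a hydroxyl group and is bonded to N2, and the methylene carbon C8 is bonded to both N2 and N9. In the products `N[NH:9][CH2:3]O` and `[CH2:8]=[NH:2]`, C3 is bonded to N9. Between these pictures C3-N9 forms, C3-N2 breaks and C8-N9 breaks, while C8-N2 rises to a double bond. The four reacting atoms C3, N2, C8 and N9 form a ring of four atoms at the transition state.

The forecaster reasoned that a shift of a carbon group within a ring of four centres should be costly. It thought that several features would temper this cost. The forecaster argued that the lone pair of the hydroxyl oxygen could feed into C3 as C3-N2 stretches. It reasoned that N9 should act as a competent nucleophile toward C3. The forecaster pictured N2 as passing density into its bond to C8, which should assist the cleavage of C8-N9. The forecaster concluded that these pushes would bring the barrier down to the value it named. For the geometry, the forecaster expected the forming C3-N9 contact to be slightly longer than the breaking C3-N2 bond, since it thought that N9 would approach a carbon partly stabilised by oxygen. The forecaster judged the reaction to be close to thermoneutral in bond type, so it expected a central transition state.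

The geometry comes next. The calculation gives 2.06 Å for C3-N9 and 2.26 Å for C3-N2 and 1.50 Å for C8-N9 at the transition state. On the two bonds at C3: C3-N2 at the transition state, 2.26 Å, is longer than C3-N9, 2.06 Å. The forecaster's guess that C3-N9 would be the longer of the two does not hold. For the electronic description, the bond orders are of Wiberg's kind, in the IAO basis and the charges are IAO charges, at B3LYP-D3(BJ)/def2-SVP on the data set's geometries. The calculation gives a C3-N9 bond order of 0.41 at the transition state and a C3-N2 bond order of 0.43. The other two ring bonds show a C8-N9 bond order of 0.90 and a C8-N2 bond order of 1.15. On how far each has come: C3-N2 has made 59% of its change in bond order, and C3-N9 has made 39% of its change in bond order. For the remaining breaking bond, C8-N9 has made 11% of its change in bond order. Over the ring, the three forming and breaking bonds have made 36% of their change in bond order on average. Among the charges, the calculation gives a charge of -0.65 e on N2 and a charge of 0.01 e on C3.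

For the energies a convention is needed: what follows is electronic energy at B3LYP-D3/TZVP in the gas phase wherever nothing else is named, with each barrier counted from the reactant as the data set optimised it on its own. Bond orders and charges are ours, at B3LYP-D3(BJ)/def2-SVP on the geometries of the RGD1 data set; the energies are that set's own, at B3LYP-D3/TZVP; the set assigned the saddle point to this reaction with a trained classifier, and it reports no path followed from it at a DFT level. The calculation gives a barrier in electronic energy at B3LYP-D3/TZVP in the gas phase (above the reactant as the data set optimised it on its own) that comes to 86.5 kcal/mol. For the balance of the two sides it gives a reaction energy in electronic energy at B3LYP-D3/TZVP in the gas phase (between the molecules of the two sides, each as the data set optimised it on its own) that comes to 23.8 kcal/mol. At this level, and counted this way, the reaction is more uphill than the forecaster's guess of close to thermoneutral. The way back has a reverse barrier in electronic energy at B3LYP-D3/TZVP in the gas phase (above the separate products, each as the data set optimised it on its own) that comes to 62.7 kcal/mol.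

The verdicts can be taken item by item. On the forming bond: the blind forecast of 2.15 Å for C3-N9 at the transition state was 0.09 Å too long, which counts as a hit. On the breaking bond at C3: the forecast of 2.05 Å for C3-N2 was 0.21 Å too short. On the position of the saddle point: the blind forecast that the transition state would be central does not hold: this is an early transition state. On the height of the barrier: the blind forecast of 38.0 kcal/mol for the barrier in electronic energy at B3LYP-D3/TZVP in the gas phase (above the reactant as the data set optimised it on its own) was 48.5 kcal/mol too low.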